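`C[C:4](=O)[O-:2].C1CC1[CH2:1][Br:6]`

The bond O2-C1 forms and the bond C1-Br6 breaks. These two changes turn `C[C:4](=O)[O-:2]` and `C1CC1[CH2:1][Br:6]` into `C[C:4](=O)[O:2][CH2:1]C1CC1` and `[Br-:6]`.

What do the drawn structures say about the reacting atoms? O2 bears the formal negative charge of the carboxylate and is attached to C4. C1 is a methylene carbon that holds the bromine on one side and a three-membered ring on the other. In the products the negative charge sits on Br6, and O2 links C4 to C1.

How high is the saddle point between these two sides, and what exactly is being counted when that height is quoted? A convention has to be fixed before any value is named: unless something else is named, an energy here is an electronic energy at ωB97M-V/def2-TZVP on geometries from B3LYP-D3(BJ)/ma-def2-SVP (with p functions on hydrogen) in a conductor-like polarizable continuum model of acetonitrile, and a barrier is counted from the complex of the two partners; the geometries were optimised in that medium too.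

What is the bare value under that convention? The saddle point stands at a 14.5 kcal/mol barrier in electronic energy above the complex of the two partners at ωB97M-V/def2-TZVP//B3LYP-D3(BJ)/ma-def2-SVP (with p functions on hydrogen) in a conductor-like polarizable continuum model of acetonitrile.

What comes next beyond the bare electronic energy? Zero-point energy is the vibrational energy that a molecule keeps even in its ground vibrational state, so every stationary point carries its own amount of it. With this term included, the calculation finds a 13.9 kcal/mol barrier in electronic energy with zero-point energy above the complex of the two partners at ωB97M-V/def2-TZVP//B3LYP-D3(BJ)/ma-def2-SVP (with p functions on hydrogen) in a conductor-like polarizable continuum model of acetonitrile.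

What does the thermal content of the vibrations, rotations and translations do to the number? As an enthalpy the same saddle point has a 13.6 kcal/mol barrier in enthalpy above the complex of the two partners at ωB97M-V/def2-TZVP//B3LYP-D3(BJ)/ma-def2-SVP (with p functions on hydrogen) in a conductor-like polarizable continuum model of acetonitrile; in terms of the correction itself, going from electronic energy to enthalpy at B3LYP-D3(BJ)/ma-def2-SVP (with p functions on hydrogen) in a conductor-like polarizable continuum model of acetonitrile moves the barrier, counted from the complex of the two partners, by 0.9 kcal/mol, which counts as about the same.

And the free energy, with every vibration taken as harmonic? The result is a 15.6 kcal/mol barrier in free energy (harmonic, 1 atm) above the complex of the two partners at ωB97M-V/def2-TZVP//B3LYP-D3(BJ)/ma-def2-SVP (with p functions on hydrogen) in a conductor-like polarizable continuum model of acetonitrile. On the correction, going from electronic energy to free energy (harmonic, 1 atm) at B3LYP-D3(BJ)/ma-def2-SVP (with p functions on hydrogen) in a conductor-like polarizable continuum model of acetonitrile raises the barrier, counted from the complex of the two partners, by 1.1 kcal/mol.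

Does the standard state matter for a barrier counted in this way? Quoted for the other standard state, the computed value is a 15.6 kcal/mol barrier in free energy (harmonic, 1 M) above the complex of the two partners at ωB97M-V/def2-TZVP//B3LYP-D3(BJ)/ma-def2-SVP (with p functions on hydrogen) in a conductor-like polarizable continuum model of acetonitrile.

How does the number respond to the treatment of the low-frequency modes? For this correction, going from electronic energy to free energy (low modes after Grimme, 1 atm) at B3LYP-D3(BJ)/ma-def2-SVP (with p functions on hydrogen) in a conductor-like polarizable continuum model of acetonitrile moves the barrier, counted from the complex of the two partners, by 0.1 kcal/mol, which counts as about the same. The saddle point then carries a 14.6 kcal/mol barrier in free energy (low modes after Grimme, 1 atm) above the complex of the two partners at ωB97M-V/def2-TZVP//B3LYP-D3(BJ)/ma-def2-SVP (with p functions on hydrogen) in a conductor-like polarizable continuum model of acetonitrile.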